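`[Cl:3][C:9][Cl:1].C1COC(C[C:8]#[CH:6])O1`

The bonds at stake among C9, C6 and C8 are read off the reaction as drawn: `[Cl:3][C:9][Cl:1].C1COC(C[C:8]#[CH:6])O1>>C1COC(C[C:8]2=[CH:6][C@@:9]2([Cl:3])[Cl:1])O1`. The step drawn here, read from left to right, is an addition of a singlet carbene to an alkyne (a cyclopropene forms).

The carbene `[Cl:3][C:9][Cl:1]` consists of a single carbon, C9, which bears two chlorine atoms, Cl1 and Cl3, and no hydrogen. As drawn, C9 has just these two bonds, and neither the carbene nor any other species carries a formal charge. The alkyne `[CH:6]#[C:8]CC1OCCO1` has a terminal triple bond between C6 and C8. C6, the end of the chain, bears one hydrogen. C8, the inner alkyne carbon, bears a methylene group, and this methylene links it to a five-membered ring that contains two oxygen atoms. The ring carbon joined to the methylene is bonded to both oxygens and bears one hydrogen; the remaining two ring carbons form the bridge between the oxygens. None of these ring atoms carries a label, and no bond of the ring or of the methylene link stands among those that change.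

Two bonds form, C9-C6 and C9-C8, so the one carbon of the carbene becomes attached to both alkyne carbons. No bond breaks as drawn, and no atom leaves. The triple bond C6-C8 drops to a double bond. The product `[Cl:3][C:9]1([Cl:1])[CH:6]=[C:8]1CC1OCCO1` contains a new three-membered ring of C6, C8 and C9, with the double bond inside it. C9 now bears both chlorines, C6 keeps its hydrogen, and C8 keeps the methylene link to the oxygen ring.

Geometries from B3LYP-D3(BJ)/def2-SVP; on them electronic energies in the gas phase, barriers from the complex of the two partners. From the separated molecules this step's barrier at M06-2X/def2-TZVP reads -0.2 kcal/mol: the minus sign means that the saddle point lies below them; they first bind to a complex 3.5 kcal/mol below them, and from that complex the barriers here are counted. Between M06-2X/def2-TZVP and ωB97M-V/def2-TZVP this step's barrier moves by +0.7 kcal/mol: from 3.3 kcal/mol to 4.0 kcal/mol. Eight of ten of the 111 steps of its class computed alike show a move between +0.4 kcal/mol and +1.6 kcal/mol, with a median of +0.9 kcal/mol: this step lies inside that span. For a next step of this class computed alike: add the class's median to the barrier at M06-2X/def2-TZVP and allow for 0.7 kcal/mol: in eight of ten or more of these steps the sum lay that near the barrier at ωB97M-V/def2-TZVP. This step's own sum, 4.2 kcal/mol, misses its barrier at ωB97M-V/def2-TZVP by 0.2 kcal/mol: within the allowance; with nothing added the two barriers lie 0.7 kcal/mol apart; this step is one of the 111 steps counted.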